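`C[N+:6](=[CH2:7])[CH-:3]/[CH:2]=[C:10](/c1cccnc1)[CH3:8]`

The bonds to be made and broken, H8-C7 and H8-C8, stand in the labelled reaction `C[N+:6](=[CH2:7])[CH-:3]/[CH:2]=[C:10](/c1cccnc1)[CH3:8]>>C[N:6]([CH3:7])/[CH:3]=[CH:2]\[C:10](c1cccnc1)=[CH2:8]`. The step drawn here, read from left to right, is a [1,6] shift of hydrogen from a methyl group, cis to the dipole on the far carbon of the vinyl group, to the methylene end of a vinyl azomethine ylide, giving an N-methyl-1-aminodiene. The reactant `[CH2:7]=[N+:6](C)[CH-:3]/[CH:2]=[C:10](\[CH3:8])c1cccnc1` is the vinyl azomethine ylide. In its drawing, N6 carries a formal positive charge and a double bond to C7, while C3 carries a formal negative charge. C7 is a methylene end with two hydrogens, and C8 is a methyl carbon with three, H8 among them. C10 bears this methyl group and a pyridine ring, attached through the ring carbon meta to the ring nitrogen. A chain of atoms, C8, C10, C2, C3, N6 and C7, links the carbon that gives up H8 to the carbon that receives it. The product `[CH2:8]=[C:10](/[CH:2]=[CH:3]\[N:6](C)[CH3:7])c1cccnc1` is the aminodiene, and every atom in it is formally neutral. H8-C8 breaks, which leaves C8 with two hydrogens as the terminal methylene of the diene. H8-C7 forms, which turns C7 into a methyl group, the second one on N6. N6-C7 drops to a single bond. C8-C10 rises to a double bond. C10-C2 drops to a single bond, and C2-C3 rises to a double bond, drawn with N6 and C10 cis across it. A reaction energy here is the product side's energy less the reactant side's, taken between the reactant and the product, each at its lowest located minimum; the geometries, the harmonic frequencies and the energies all come from one level, B3LYP-D3(BJ)/def2-SVP in the gas phase; the class is one in which one molecule becomes another; free energies are for ideal gases at 298.15 K, each species at 1 atm; the entropy term of a correction is minus that temperature times the change of entropy, so a loss of entropy gives it a plus sign. This step has an electronic reaction energy of -18.1 kcal/mol; in free energy it stands at -16.4 kcal/mol: a correction of +1.7 kcal/mol. The number of molecules stays the same, so translation and nearly all rotation carry over: the entropy term alone comes to +1.2 kcal/mol; the remaining +0.5 kcal/mol of the correction comes from zero-point energy and thermal enthalpy. Over all 17,607 computed steps in which one molecule becomes another, whatever their class, none larger than 26 non-hydrogen atoms, the middle one of the corrections is +0.1 kcal/mol; four in five stay between -1.6 kcal/mol and +3.1 kcal/mol; for any such step of a class not counted here the rule by the count of molecules lets the electronic reaction energy stand as the estimate; margin 3.0 kcal/mol. +1.4 kcal/mol is the median correction of 127 counted steps of this one class; four in five of them lie from +0.3 kcal/mol to +2.5 kcal/mol; this step's own correction lies inside that range. On a further step of the class the estimate of the reaction energy in free energy is its electronic reaction energy plus 1.4 kcal/mol, with a margin of 1.1 kcal/mol (that range's widest reach from the median: at least four in five of the counted corrections are inside that margin); both margins are on the correction between the two kinds of energy, neither on the level's own error; 1.1 kcal/mol on a median correction of 1.4 kcal/mol: more than half: what the class adds for a further step is the direction of the correction more than a number. Worked on this step, the rule by the count of molecules keeps -18.1 kcal/mol; the calculation has -16.4 kcal/mol; the two lie 1.7 kcal/mol apart, inside the count's margin of 3.0 kcal/mol. With the class known, -18.1 kcal/mol plus 1.4 kcal/mol comes to -16.7 kcal/mol, which leaves 0.3 kcal/mol to the computed -16.4 kcal/mol, inside the class's margin of 1.1 kcal/mol; here the class's rule comes nearer.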